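Start with the groups, as drawn: `CO/[CH:5]=[CH:4]/[CH2:6][B:9](OC)OC.FC(F)[CH:1]=[O:7]>>CO[C@@H:5]([CH:4]=[CH2:6])[C@@H:1](C(F)F)[O:7][B:9](OC)OC`.

On the left stands `CO/[CH:5]=[CH:4]/[CH2:6][B:9](OC)OC`, an open chain of three carbons with boron on its end. C5 carries a methoxy group and one hydrogen, and it is double-bonded to C4, which carries one hydrogen. The double bond is drawn trans. C4 is joined by a single bond to C6, a methylene carbon, and C6 holds B9. Boron has three neighbours: C6 and the oxygens of two methoxy groups.

Its partner is `FC(F)[CH:1]=[O:7]`, difluoroacetaldehyde. The aldehyde carbon C1 is double-bonded to O7 and carries one hydrogen and a difluoromethyl group. Both fluorines sit on the carbon next to C1, and neither sits on a reacting atom.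

As drawn, from left to right, this step is an allylboration of an aldehyde.

Now the bonds, atom by atom. C5-C1 forms, joining the methoxy-bearing end of the chain to the aldehyde carbon. B9-O7 forms, joining boron to the aldehyde oxygen. C6-B9 breaks, and boron leaves the carbon that held it. That makes two bonds forming and one breaking. The other three changes are changes of order: C4-C6 rises to a double bond, C5-C4 drops to a single bond, and O7-C1 drops to a single bond.

The right side reads `[CH2:6]=[CH:4][C@H:5](OC)[C@H:1]([O:7][B:9](OC)OC)C(F)F`. C6 is now a terminal methylene carbon, double-bonded to C4. C5 still has its methoxy group and its hydrogen, and its two carbon neighbours are C4 and C1. C1 still has its hydrogen and its difluoromethyl group, and it holds O7 by a single bond. The methoxy group and the difluoromethyl group therefore sit on neighbouring carbons, and both of those carbons are drawn as stereocentres. Boron now sits on O7 and has three oxygen neighbours, with no carbon left on it.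

In the calculation, C5, C4, C6, B9, O7 and C1 form a ring of six atoms at the saddle point, and its shape is a boat.

Energies are electronic, at B3LYP-D3(BJ)/def2-SVP in the gas phase, counted from the complex of the two partners; how far a bond has come means the share made of its change in Wiberg bond order between the path's two ends. This step's barrier is 15.0 kcal/mol and its reaction energy -36.7 kcal/mol. The saddle point in numbers: C5-C1 2.30 Å (bond order 0.28), B9-O7 1.58 Å (bond order 0.67) and C6-B9 1.77 Å (bond order 0.66). 40%: so far, on the mean, the three forming and breaking bonds have come at the saddle point; over 67 steps of the class, computed alike, the median is 38%, and the middle eight tenths run from 29% to 45%: this step lies inside that span. These steps split at their median reaction energy, -36.4 kcal/mol: the more downhill half has its saddle points at a median of 34%, the other half at 43%: in this class the bonds have come less far at the saddle points of the more downhill steps; this step is of the more downhill half. Three classes computed alike, in the order of their median reaction energies, each with that median and with the median of how far the bonds have come at its saddle points: this step's own class, 67 steps: -36.4 kcal/mol, 38%; 299 steps of the kind a 1,3-dipolar cycloaddition of a sulfine (a thiocarbonyl oxide) to an alkene: -30.6 kcal/mol, 37%; 90 steps of the kind a retro-Diels-Alder loss of an alkyne from a 7-oxanorbornadiene to a furan: +11.2 kcal/mol, 60%. Within 9 points of the median of this step's class: there lie eight of ten or more of its steps, and so much a next step of the class has to allow for; less far the more downhill that next step is. At the more reliable ωB97M-V/def2-TZVP the median reaction energy for the 1,3-dipolar cycloaddition of a sulfine to an alkene would be about -27 kcal/mol in place of -30.6 kcal/mol.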